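`C=[N:9][NH:8][C:4](N)=[O:7]`

Take nothing on trust; start with what the drawing shows. Four atoms form the ring in which everything happens: C4, O7, N9 and N8. In the reactant `C=[N:9][NH:8][C:4](N)=[O:7]` the chain runs from N9 through N8 to C4, and O7 hangs on C4 as the carbonyl oxygen. In the product `[H]/[N:8]=[C:4](\N)[O:7][N:9]=C` the methylene-bearing nitrogen N9 is attached to O7. The whole reaction is `C=[N:9][NH:8][C:4](N)=[O:7]>>[H]/[N:8]=[C:4](\N)[O:7][N:9]=C`.

What must change is readable from the two drawings. O7-N9 forms. N9-N8 breaks. C4-N8 rises to a double bond, and C4-O7 drops to a single bond. N8 keeps its hydrogen, and the amino group on C4 stays where it is. The group at N9 moves from one neighbour of C4 to the other.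

The drawings leave several things open. How long are O7-N9 and N9-N8 at a given place on the way? What does the energy amount to there? Where on the way does the transition state lie? How high is the barrier? And which of the two bonds has come further at the top?

Two conventions are needed to read any answer. For the energies: unless something else is named, an energy here is an electronic energy at B3LYP-D3(BJ)/def2-SVP in the gas phase, and a barrier is counted from the minimum at the reactant end of the path. For the bonds: bond orders are Wiberg bond orders in the IAO basis.

Now walk from the reactant end. The thing to watch is the pair of distances from N9, one to N8 and one to O7, each with its bond order. In the calculation, 25% into the stretch of the path in which the bonds change, the electronic energy at B3LYP-D3(BJ)/def2-SVP in the gas phase stands at 28.9 kcal/mol above the minimum at the reactant end of the path; O7-N9 is 2.31 Å long (bond order 0.02), N9-N8 is 1.63 Å long (0.93).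

A sceptic then asks for the place of the top. On that the computed path is explicit: the transition state lies at 64% of the stretch of the path in which the bonds change. Judging its character needs a criterion, and here is one: judged by how far the bond changes have come, the transition state is central.

What of the two bonds at that place? At the transition state, N9-N8 is further along than O7-N9. Is there any pause on the way? Along the path the bonds change in one stage.

How high is the top? The path's own answer is a barrier in electronic energy above the minimum at the reactant end of the path at B3LYP-D3(BJ)/def2-SVP in the gas phase that comes to 78.6 kcal/mol. What does a second method say of the same climb? It yields a barrier in electronic energy above the minimum at the reactant end of the path at ωB97M-V/def2-TZVP//B3LYP-D3(BJ)/def2-SVP in the gas phase that comes to 80.5 kcal/mol.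

What remains is the far end of the stretch. Look again at N9 and its two distances, and at the energy that is left. There, 100% into the stretch of the path in which the bonds change, the electronic energy at B3LYP-D3(BJ)/def2-SVP in the gas phase stands at 45.9 kcal/mol above the minimum at the reactant end of the path; O7-N9 is 1.51 Å long (bond order 0.91), N9-N8 is 2.39 Å long (0.02).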